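The forecaster thought at once of a ring closure along a four-atom chain. What can be read from the drawings alone? The open reactant is `C/[CH:2]=[CH:9]/[N:3]=[C:1]=N` and the closed product is `[H]/N=[C:1]1\[N:3]=[CH:9][CH:2]1C`. C2 carries the methyl group. C1 is the carbon that stands between two nitrogen atoms. Between these ends lie C9 and N3. One new bond, C2-C1, forms, and the drawn product holds a ring of four atoms with an imine group outside it on C1.

The forecaster reasoned that C1 would be the end that accepts electrons and that C2 would be the end that offers them. It reasoned that an open conjugated chain would be given up for a small ring, so the step should cost energy or come out close to even. From that the forecaster inferred that the transition state should be late, with the new bond expected to be short there already. On the height of the climb, the forecaster argued that the ends would have to twist against each other and that the linear group around C1 would have to bend before any overlap could begin. It thought the pull of C1 for electrons should ease the closure, but it expected the loss of conjugation and the cost of the small ring to keep the climb from being easy.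

What has to be known before any of this can be weighed? The geometry of the saddle point is the place to begin. There the reacting atoms form a ring of four atoms, and the optimised structure shows a single imaginary frequency of 710i cm-1. How wide is the gap that closes? The calculation finds C2-C1 at 2.03 Å at the transition state, against C2-C1 at 1.54 Å at the product end of the path. On that distance, the blind forecast of 1.98 Å for C2-C1 at the transition state was 0.05 Å too short, which counts as a hit.

A length alone leaves open how much bonding stands behind it. One convention is needed here: by bond order is meant the Wiberg bond order in the IAO basis, by charge the IAO charge, at B3LYP-D3(BJ)/def2-SVP. The saddle point has C2-C1 with a bond order of 0.46 at the transition state. Around the ring come C9-C2 with a bond order of 1.35, C9-N3 with a bond order of 1.43 and N3-C1 with a bond order of 1.38. Do these changes come in separate phases? Along the path the bonds change in one stage. How much of its way has the new bond gone? C2-C1 has covered 45% of the way to its product bond order at the transition state. The blind forecast that the transition state would be late does not hold: this is a central transition state.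

There remain the energies, and they need a convention as well: barriers are counted from the minimum at the reactant end of the path; unless something else is named they are given in electronic energy, in the gas phase, at ωB97M-V/def2-TZVP//B3LYP-D3(BJ)/def2-SVP. What does the closed ring cost against the open chain? Computed from end to end, the step has a reaction energy of 7.6 kcal/mol in electronic energy between the minima at the two ends of the path at ωB97M-V/def2-TZVP//B3LYP-D3(BJ)/def2-SVP in the gas phase. And how high is the climb itself? The path passes over a 41.2 kcal/mol barrier in electronic energy above the minimum at the reactant end of the path at ωB97M-V/def2-TZVP//B3LYP-D3(BJ)/def2-SVP in the gas phase. As for that height, the blind forecast of 33.0 kcal/mol for the barrier in electronic energy above the minimum at the reactant end of the path at ωB97M-V/def2-TZVP//B3LYP-D3(BJ)/def2-SVP in the gas phase was 8.2 kcal/mol too low.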